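In `C[c:3]1[n:10][cH:1][cH:4][n:7][n:2]1.COC(=O)[C:8](OC(C)=O)=[CH2:6]>>COC(=O)[C@:8]1(OC(C)=O)[C@@H:4]2[CH:1]=[N:10][C@@:3](C)([N:2]=[N:7]2)[CH2:6]1`, the bonds to be made are C3-C6 and C4-C8. As drawn, from left to right, this step is a Diels-Alder reaction of an azine with an alkene. The azine `C[c:3]1[n:10][cH:1][cH:4][n:7][n:2]1` is a six-membered ring of three carbon and three nitrogen atoms, with N2 and N7 adjacent and N10 joined to C3 and C1. C3 carries a methyl group and C4 a hydrogen atom, and these two carbons stand opposite each other in the ring. The alkene `[CH2:6]=[C:8](OC(C)=O)C(=O)OC` has a methylene end, C6, with two hydrogen atoms; its other end, C8, bears a methyl ester group and an acetoxy group, the latter bound through oxygen. The new bond C3-C6 joins the methyl-bearing ring carbon to the methylene end, and the new bond C4-C8 joins the ring carbon bearing hydrogen to the substituted end of the alkene. None of the links between atoms breaks outright: C6-C8 drops to a single bond. N2-N7 rises to a double bond, and N10-C1 rises to a double bond as well. C3-N2, N7-C4, C3-N10 and C1-C4 are drawn as single bonds on the product side. The product `COC(=O)[C@@:8]1(OC(C)=O)[CH2:6][C@@:3]2(C)[N:10]=[CH:1][C@@H:4]1[N:7]=[N:2]2` is bicyclic, with C3 and C4 as bridgeheads linked by three two-atom bridges: N2 and N7, N10 and C1, C6 and C8. C3 and C8 are each bonded there to four atoms other than hydrogen. One set of geometries, optimised at B3LYP-D3(BJ)/def2-SVP, serves both levels; the comparison is of electronic energies in the gas phase; reaction energies are differences between the separate, relaxed molecules of the two sides. The reaction energy of this step is -15.5 kcal/mol at M06-2X/def2-TZVP, -19.6 kcal/mol at ωB97M-V/def2-TZVP: a shift of -4.1 kcal/mol. Within the class, over 586 counted steps, the median shift is -3.1 kcal/mol, with eight of ten between -3.7 kcal/mol and -2.6 kcal/mol; among those counted, this step lies under that span. Given a further step of the class, the class's rule gives that step's reaction energy at ωB97M-V/def2-TZVP as the one at M06-2X/def2-TZVP less 3.1 kcal/mol, give or take 0.6 kcal/mol, that span's farthest reach from its median; the margin is on the shift between the two levels alone, not on how accurate either level is. Applied to this step, the rule turns -15.5 kcal/mol into -18.6 kcal/mol (less 3.1 kcal/mol), where ωB97M-V/def2-TZVP gives -19.6 kcal/mol, a gap of 1.0 kcal/mol, outside the margin.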